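How high is the barrier of the step `CC(C)[C@@:4]1(C)[CH:9]=[CH:6][C:2]1=O>>CC(C)/[C:4](C)=[CH:9]\[CH:6]=[C:2]=O`, and which number does "the barrier" stand for?

C2-C4 breaks: this ring bond joins the carbonyl carbon C2 to C4, the carbon that carries the methyl and the isopropyl group. C9-C4 rises to a double bond, C2-C6 rises to a double bond, and C6-C9 drops to a single bond. The reactant holds a four-membered ring, and the product holds no ring at all. The step drawn here, read from left to right, is an electrocyclic ring opening of a cyclobutenone to a vinylketene.

Three things stay open. How high does the saddle point stand above the reactant? How far does that figure move from one kind of energy to the next? From which starting point is it counted?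

The level is ωB97M-V/def2-TZVP//B3LYP-D3(BJ)/def2-SVP in the gas phase and the energies are given in electronic energy, unless something else is named; a barrier is counted from the reactant at its lowest located minimum. The bare electronic energy is the place to begin, and the calculation gives the step a 31.4 kcal/mol barrier in electronic energy above the reactant at its lowest located minimum at ωB97M-V/def2-TZVP//B3LYP-D3(BJ)/def2-SVP in the gas phase. The zero-point term enters next, and the step has a 29.6 kcal/mol barrier in electronic energy with zero-point energy above the reactant at its lowest located minimum at ωB97M-V/def2-TZVP//B3LYP-D3(BJ)/def2-SVP in the gas phase. Thermal terms turn this into a 29.7 kcal/mol barrier in enthalpy above the reactant at its lowest located minimum at ωB97M-V/def2-TZVP//B3LYP-D3(BJ)/def2-SVP in the gas phase. For the free energy, the step has a 29.3 kcal/mol barrier in free energy (harmonic, 1 atm) above the reactant at its lowest located minimum at ωB97M-V/def2-TZVP//B3LYP-D3(BJ)/def2-SVP in the gas phase. The barrier, counted from the reactant at its lowest located minimum, falls by 2.1 kcal/mol when free energy (harmonic, 1 atm) takes the place of electronic energy at B3LYP-D3(BJ)/def2-SVP in the gas phase. A different scheme for the low modes leads to a 29.3 kcal/mol barrier in free energy (low modes after Grimme, 1 atm) above the reactant at its lowest located minimum at ωB97M-V/def2-TZVP//B3LYP-D3(BJ)/def2-SVP in the gas phase.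

The standard state of a free energy names the reference at which each species is taken, a dissolved species being referred to a fixed concentration in place of a fixed gas pressure. Two free energies remain, a 29.3 kcal/mol barrier in free energy (harmonic, 1 M) above the reactant at its lowest located minimum at ωB97M-V/def2-TZVP//B3LYP-D3(BJ)/def2-SVP in the gas phase and a 29.3 kcal/mol barrier in free energy (low modes after Grimme, 1 M) above the reactant at its lowest located minimum at ωB97M-V/def2-TZVP//B3LYP-D3(BJ)/def2-SVP in the gas phase.

One molecule reacts here, so the count opens on that molecule alone. The minimum at the reactant end of the path serves as a starting point of its own, with a 31.4 kcal/mol barrier in electronic energy above the minimum at the reactant end of the path at ωB97M-V/def2-TZVP//B3LYP-D3(BJ)/def2-SVP in the gas phase.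

Where does the step lead? The step has a reaction energy in electronic energy between the minima at the two ends of the path at ωB97M-V/def2-TZVP//B3LYP-D3(BJ)/def2-SVP in the gas phase that comes to -1.8 kcal/mol. It also has a reaction energy in electronic energy between the minima at the two ends of the path at B3LYP-D3(BJ)/def2-SVP in the gas phase that comes to -5.0 kcal/mol.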